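`C=C/[CH:3]=[N+:8](/C)[CH2-:9].CCO[C:6]#[CH:7]>>C=C[C@H:3]1[N:8](C)[CH2:9][C:6](OCC)=[CH:7]1`

`C/[N+:8]([CH2-:9])=[CH:3]/C.CCO[C:6]#[CH:7]>>CCO[C:6]1=[CH:7][C@@H:3](C)[N:8](C)[CH2:9]1`

The pair shown is made of two reactions of a single class: from left to right as drawn, a 1,3-dipolar cycloaddition of an azomethine ylide to an alkyne each time.

The single change between the two structures is the group on C3: a vinyl group in the vinyl member, a methyl group in the methyl member. The left-hand side of each reaction holds two molecules. One is the azomethine ylide, with a double bond C3-N8, a positive formal charge on N8 and a negative formal charge on the methylene end C9, which is bonded to N8. The other is the alkyne, with a triple bond C7-C6, an ethoxy group on C6 and a hydrogen on C7. The right-hand side of each reaction holds one molecule, a ring of five atoms running C3, N8, C9, C6, C7, with no formal charges. This ring has two bonds that the left-hand side lacks: C3-C7 and C9-C6. C3-N8 drops to a single bond, and C7-C6 is a double bond on the right-hand side. No bond is gone outright. The changed group stands on C3 on both sides, directly on an atom whose bonds change: on the left-hand side on the ylide carbon double-bonded to N8, on the right-hand side on the ring carbon joined to N8 and C7.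

A difference of 1.0 kcal/mol or less is too close to call; above that, the lower reaction energy is the more negative or less positive one; one definition serves both members: right-hand side less left-hand side, taken between the separate, relaxed molecules of the two sides; at neither level is a structure relaxed again: reactants and products stand as optimised at B3LYP-D3(BJ)/def2-SVP; neither the kind of energy nor the medium changes: each number is an electronic reaction energy in the gas phase. The vinyl member's reaction energy at B3LYP-D3(BJ)/def2-SVP amounts to -87.0 kcal/mol, the methyl member's to -93.4 kcal/mol, so that the methyl member lies 6.4 kcal/mol lower. At ωB97M-V/def2-TZVP, -92.9 kcal/mol is computed as the reaction energy of the vinyl member, -95.8 kcal/mol as that of the methyl member: the methyl member is lower in reaction energy by 2.9 kcal/mol. The difference, the methyl member's reaction energy less the vinyl member's, is itself a reaction energy: that of a formal exchange, the methyl member's reaction run forwards and the vinyl member's run backwards. The shifts from B3LYP-D3(BJ)/def2-SVP to ωB97M-V/def2-TZVP are -5.9 kcal/mol (the vinyl member) and -2.4 kcal/mol (the methyl member); the difference reads -6.4 kcal/mol at B3LYP-D3(BJ)/def2-SVP and -2.9 kcal/mol at ωB97M-V/def2-TZVP and so changes by 3.5 kcal/mol. For 545 pairs from 374 reactions of the class, 0.8 kcal/mol is the median size of a difference's change, 3.6 kcal/mol that of a reaction energy's shift; in eight pairs out of ten the change is 1.9 kcal/mol or less; a lower member is named at B3LYP-D3(BJ)/def2-SVP in 468 pairs; at ωB97M-V/def2-TZVP that member stays lower in 447, gives way in none, and the call is too close in 21; this pair is part of that count. If a further pair from the class is to be judged, carry the difference at B3LYP-D3(BJ)/def2-SVP over unchanged; eight times out of ten the difference at ωB97M-V/def2-TZVP lies within 1.9 kcal/mol of that; the lower member stays the lower in 447 of 468 pairs that can be ranked; the 0.8 kcal/mol of a difference compares with 3.6 kcal/mol for a reaction energy on its own: at least double; agreement between the two settings is counted; the accuracy of either level is a separate matter. The rule, applied to this pair, misses by 3.5 kcal/mol, outside the 1.9 kcal/mol allowed; the methyl member stays the lower member, at B3LYP-D3(BJ)/def2-SVP and at ωB97M-V/def2-TZVP.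

How often such an estimate holds was counted on some computed cases of the class; for further cases it may hold less often.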